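`CC(C)/[CH:8]=[S+:3]/[O-:1].C/[CH:4]=[CH:7]/c1ccco1>>CC(C)[C@@H:8]1[S:3][O:1][C@@H:7](c2ccco2)[C@@H:4]1C`

`CC(C)/[CH:8]=[S+:3]/[O-:1].C/[CH:4]=[CH:7]/C(F)(F)F>>CC(C)[C@H:8]1[S:3][O:1][C@H:7](C(F)(F)F)[C@H:4]1C`

One class holds both reactions shown: taken from left to right as drawn, either one is a 1,3-dipolar cycloaddition of a sulfine (a thiocarbonyl oxide) to an alkene.

The 2-furyl member and the trifluoromethyl member start from the same sulfine, `CC(C)/[CH:8]=[S+:3]/[O-:1]`: an isopropyl group stands on C8, C8 is doubly bonded to S3, S3 bears a formal positive charge, and O1, bonded to S3, bears a formal negative charge. The second molecule on the left-hand side of each reaction is an alkene with a double bond between C4 and C7 and a methyl group on C4. The right-hand side of each reaction is one molecule with a ring of five atoms, running C8, S3, O1, C7, C4 and back to C8. Two bonds form in both reactions: C8-C4 and O1-C7. C8-S3 drops to a single bond, and so does C4-C7. The formal charges on S3 and O1 are gone from the right-hand side. The one group that is changed stands on C7, an atom whose bonds change, on both sides of each reaction. In the 2-furyl member it is a ring of five atoms with one oxygen, joined to C7 through the carbon beside that oxygen. In the trifluoromethyl member it is one carbon bearing three fluorine atoms, joined to C7.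

Either member's reaction energy is a difference between the separate, relaxed molecules of the two sides: right-hand side less left-hand side; the four reaction energies are electronic energies, computed for the gas phase; a difference of 1.0 kcal/mol or less is too close to call; above that, the lower reaction energy is the more negative or less positive one; at neither level is a structure relaxed again: reactants and products stand as optimised at B3LYP-D3(BJ)/def2-SVP. The 2-furyl member's reaction energy at B3LYP/def2-SVP amounts to -27.2 kcal/mol, the trifluoromethyl member's to -32.3 kcal/mol, so that the trifluoromethyl member lies 5.1 kcal/mol lower. The 2-furyl member has a reaction energy of -38.5 kcal/mol at B3LYP-D3(BJ)/def2-SVP, the trifluoromethyl member one of -42.7 kcal/mol; the two differ by 4.2 kcal/mol, with the trifluoromethyl member the lower. The difference, the trifluoromethyl member's reaction energy less the 2-furyl member's, is what a formal exchange would cost or give: the trifluoromethyl member's reaction forwards together with the 2-furyl member's backwards. On going from B3LYP/def2-SVP to B3LYP-D3(BJ)/def2-SVP the reaction energy of the 2-furyl member shifts by -11.3 kcal/mol, the one of the trifluoromethyl member by -10.4 kcal/mol; the difference was -5.1 kcal/mol and becomes -4.2 kcal/mol: a change of 0.9 kcal/mol. From 376 reactions of this class 480 pairs were formed and counted: a reaction energy shifts by 9.4 kcal/mol in the median, a difference by 0.5 kcal/mol (sizes only); eight in ten differences change by 1.2 kcal/mol at most; a lower member can be named at B3LYP/def2-SVP in 372 pairs: at B3LYP-D3(BJ)/def2-SVP the same member is lower in 347, the other in none, and the call is too close in 25; this pair was itself counted. Looking ahead to the next pair of this class, take the difference at B3LYP-D3(BJ)/def2-SVP to be its value at B3LYP/def2-SVP: within 1.2 kcal/mol of that value eight times out of ten; the ranking is kept in 347 of 372 ranked pairs; for a single reaction energy the median shift is 9.4 kcal/mol, two times the difference's 0.5 kcal/mol or more; the counts compare one setting with the other and give no verdict on either level. Carried over unchanged, this pair's difference would be off by 0.9 kcal/mol, within the 1.2 kcal/mol allowed; at B3LYP/def2-SVP as at B3LYP-D3(BJ)/def2-SVP, the lower reaction energy belongs to the trifluoromethyl member.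

How often such an estimate holds was counted on some computed cases of the class; for further cases it may hold less often.

A basis as small as def2-SVP describes oxidised sulfur poorly. The reaction energies are better taken from ωB97M-V/def2-TZVP, which on the same geometries gives -32.0 kcal/mol for the 2-furyl member and -33.4 kcal/mol for the trifluoromethyl member.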